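`O=[N+]([O-])/[CH:2]=[CH:1]/[CH:6]=[CH2:4].C1CC1[CH:3]=[O:7]`

The ring of six atoms in which the bonds change runs C2, C1, C6, C4, O7, C3 and back to C2. Four of these atoms belong to one molecule and two to the other. The four-atom chain is the diene `C=C/C=C/[N+](=O)[O-]`, labelled `O=[N+]([O-])/[CH:2]=[CH:1]/[CH:6]=[CH2:4]`: a butadiene running C2, C1, C6, C4, with a nitro group on C2 and an unsubstituted methylene end at C4. The second molecule is the aldehyde `O=CC1CC1`, labelled `C1CC1[CH:3]=[O:7]`, which is cyclopropanecarbaldehyde. Its carbonyl carbon C3 bears one hydrogen and a cyclopropyl group, and O7 is its carbonyl oxygen. The whole change is drawn as `O=[N+]([O-])/[CH:2]=[CH:1]/[CH:6]=[CH2:4].C1CC1[CH:3]=[O:7]>>O=[N+]([O-])[C@@H:2]1[CH:1]=[CH:6][CH2:4][O:7][C@@H:3]1C1CC1`, and the transition state taken here is the endo one. In this one step, C2-C3 forms and joins the nitro-bearing end of the chain to the carbonyl carbon, while C4-O7 forms and joins the methylene end to the carbonyl oxygen. C1-C6 rises to a double bond. C2-C1 drops to a single bond, C6-C4 drops to a single bond, and C3-O7 drops to a single bond. The product `O=[N+]([O-])[C@@H]1C=CCO[C@@H]1C1CC1` is a six-membered ring of five carbons and one oxygen. In its labelled form, `O=[N+]([O-])[C@@H:2]1[CH:1]=[CH:6][CH2:4][O:7][C@@H:3]1C1CC1`, O7 is bonded to C3 and C4, and the one ring double bond lies between C1 and C6. The nitro group stays on C2, and the cyclopropyl group stays on C3, so the two substituted ring carbons are neighbours, each with one hydrogen, and both are drawn as stereocentres. C4 is now a ring methylene bonded to O7. The three carbons of the cyclopropyl group carry no labels, and none of their bonds changes as drawn. A card of this reaction's class is counted over 33 reactions that we have computed ourselves, each with a path that joins its two ends; each is, as drawn, a hetero-Diels-Alder reaction of a diene with a heterodienophile; all of them are computed here along the path that takes the endo approach, and pair butadiene or a 1-substituted open-chain diene with an aliphatic aldehyde. The level is ωB97M-V/def2-TZVP//B3LYP-D3(BJ)/def2-SVP in the gas phase, the energies are electronic, and a barrier counts from the separated molecules. Eight of ten barriers of the card lie between 22.6 kcal/mol and 29.4 kcal/mol; the median is 26.2 kcal/mol. With each member left out in turn, the median of the others misses its barrier by 2.4 kcal/mol on the mean and comes within two kcal/mol for 55% of them. The card's estimate for this reaction, made without it, comes to 26.4 kcal/mol. The barrier from the calculation itself is 25.5 kcal/mol. Among the card's barriers this one lies inside the span that holds eight of ten. The estimate came out 0.9 kcal/mol too high, a miss smaller than the card's mean error of 2.4 kcal/mol. At the saddle point, for C2-C3 eight of ten of the card's reactions have 1.99 Å to 2.15 Å, the card estimates 2.06 Å, and the calculation gives 2.16 Å; for C4-O7 eight of ten of the card's reactions have 1.87 Å to 2.05 Å, the card estimates 1.98 Å, and the calculation gives 1.89 Å. Judged by how far the bond changes have come, the transition state is central.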